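What the forecaster could see was the structures and the bonds that change; what it could not see was any number from the calculation. The reaction as drawn is `c1(ccc(c2c1n[c:7](c(/C=[N+](\[O-])Cc1ccccc1)c2)[Cl:2])OC)OC.c1ccc[n-:6]1>>c1(ccc(c2n[c:7](c(cc21)/C=[N+](/Cc1ccccc1)[O-])-[n:6]1cccc1)OC)OC.[Cl-:2]`.

The change drawn is an attack by an anion on an aromatic carbon that bears a halogen.

In the substrate `[c:7]1(nc2c(cc1/C=[N+](/Cc1ccccc1)[O-])c(OC)ccc2OC)[Cl:2]`, C7 carries Cl2 and is bonded to the ring nitrogen, and the neighbouring ring carbon carries the side chain with the formally charged nitrogen and oxygen. The pyrrolide `c1ccc[n-:6]1` bears its formal negative charge on N6. C7-N6 forms and C7-Cl2 breaks, and the products are `c1ccccc1C/[N+](=C/c1c(nc2c(c1)c(ccc2OC)OC)-n1cccc1)[O-]` and chloride `[Cl-]`.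

The forecaster reasoned that the ring nitrogen could take up negative charge and that the conjugated nitrone should withdraw electrons, so that C7 should be well activated. It expected the two methoxy groups on the far ring to raise the barrier slightly at most. The forecaster assumed that the anion and the neutral substrate would form a strongly bound ion-dipole pair in the gas phase. It reasoned that the attractive gain of that pairing would give no help with the full cost of disrupting the ring. The forecaster judged pyrrolide a soft and fairly weak nucleophile because its charge should be spread around its ring.

For the geometry, the forecaster pictured a single concerted transition state with both nucleophile and leaving group partly bonded. It expected the bond to nitrogen to be well formed but stretched. The forecaster reasoned that the departure of chloride should be less advanced than the attack of nitrogen, with a moderately lengthened bond to chlorine.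

The source of both energies and geometries is the neural network potential OrbMol v2. For the numbers below, energies are gas-phase free energy (low modes after Grimme, at 298 K and 1 atm), measured from the complex of both partners.

The calculation finds a 16.0 kcal/mol barrier. The blind guess of 13.0 kcal/mol for the barrier ended up 3.0 kcal/mol too low. The step as drawn carries a -32.7 kcal/mol reaction energy from the first minimum to the last, where the products stay together as one complex. One conformer and arrangement of the partners was followed, and a lower one may exist.

Next come the two changing bonds. GFN2-xTB supplied charges and Wiberg bond orders. The computed structure has a bond order of 0.38 for C7-N6 at the saddle and a bond order of 0.88 for C7-Cl2.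

The geometry speaks to those two bonds as well. The forming bond appears as C7-N6 at 2.03 Å at the saddle. The guess of 1.85 Å for C7-N6 was 0.18 Å too short. For comparison, the computed structure has C7-N6 measuring 1.41 Å at the end of the path.

The bond to chlorine has two values to set side by side: C7-Cl2 at 1.74 Å at the reactant end, and C7-Cl2 at 1.80 Å in the transition structure. The guess of 2.02 Å for C7-Cl2 proved 0.22 Å too long. The potential mimics ωB97M-V/def2-TZVPD. A fit to DFT on steps of this kind lowered the energy of the saddle point by three tenths of a kcal/mol.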